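`Clc1ccc(/[CH:8]=[CH:4]\[O:2][CH2:9][C:6]#[CH:3])cc1`

A chlorophenyl ring sits on C8 in the step as drawn: `Clc1ccc(/[CH:8]=[CH:4]\[O:2][CH2:9][C:6]#[CH:3])cc1>>Clc1ccc([C@@H:8]([CH:3]=[C:6]=[CH2:9])[CH:4]=[O:2])cc1`. The chlorine stands para to C8 on that ring. On the left side C8 carries one hydrogen and is doubly bonded to C4, and C4 carries O2. O2 is joined to the methylene carbon C9, C9 is joined to C6, and C6 is triply bonded to the terminal carbon C3, which carries one hydrogen. The oxygen O2 therefore links a carbon-carbon double bond on one side to a propargyl group on the other.

On the right side C8 has kept the ring and its hydrogen and holds a new bond to C3. It now bears four different groups, and the drawing gives it a defined configuration. C4 and O2 have become an aldehyde group on C8, and C3, C6 and C9 make up an allene with C9 as its methylene end.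

As drawn, from left to right, this step is a propargyl Claisen-type [3,3]-sigmatropic rearrangement to an allene.

The drawing shows two changes of connection: C8-C3 forms and O2-C9 breaks. Along the chain, C4-O2 rises to a double bond, C8-C4 drops to a single bond and C9-C6 gains double-bond character. C6-C3 is drawn triple on the left and double on the right.

From here on, energies are given in electronic energy at B3LYP-D3(BJ)/def2-SVP in the gas phase, unless something else is named, and a barrier is counted from the minimum at the reactant end of the path. Likewise, the bond orders are of Wiberg's kind, in the IAO basis and the charges are IAO charges. The atoms to look at are C8 and C3, then O2 and C9: at 4% of the stretch of the path in which the bonds change the electronic energy at B3LYP-D3(BJ)/def2-SVP in the gas phase is 16.4 kcal/mol above the minimum at the reactant end of the path, with C8-C3 at 2.68 Å (bond order 0.04), O2-C9 at 1.50 Å (0.86).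

Where does the transition state lie? The transition state lies at 37% of the stretch of the path in which the bonds change, and judged by how far the bond changes have come, the transition state is early.

How high does the transition state stand? The climb comes out in the calculation as a barrier of 27.7 kcal/mol in electronic energy above the minimum at the reactant end of the path at B3LYP-D3(BJ)/def2-SVP in the gas phase. Beside it stands a barrier of 33.5 kcal/mol in electronic energy above the minimum at the reactant end of the path at ωB97M-V/def2-TZVP//B3LYP-D3(BJ)/def2-SVP in the gas phase.

The path runs in one stage. Do the two bonds change together or one after the other? Along the path C8-C3 lags behind O2-C9.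

At what point of the stretch does each of the two bonds reach the middle of its change? O2-C9 is half changed at 35% of the stretch of the path in which the bonds change, and C8-C3 is half changed at 57% of that stretch.

Which of C8-C3 and O2-C9 has come further at the transition state? At the transition state, O2-C9 is further along than C8-C3.

Turn again to C8 and C3, and to O2 and C9: at 98% of the stretch of the path in which the bonds change the electronic energy at B3LYP-D3(BJ)/def2-SVP in the gas phase is 3.4 kcal/mol below the minimum at the reactant end of the path, with C8-C3 at 1.60 Å (bond order 0.89), O2-C9 at 2.47 Å (0.03). The point at 98% of that stretch is not the path's end: its energy stands 15.1 kcal/mol above the minimum at the product end of the path. The step has a -18.5 kcal/mol reaction energy in electronic energy between the minima at the two ends of the path at B3LYP-D3(BJ)/def2-SVP in the gas phase.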